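Read off the drawn step `C(c1ccc(Cl)cc1C[N:9](CC(C)C)[C@H]1CN(C)CCC1)#N.O=C([CH2:4][Cl:8])NC>>CNC(=O)[CH2:4][N@+:9](Cc1cc(Cl)ccc1C#N)(CC(C)C)[C@@H]1CCCN(C)C1.[Cl-:8]`, N9 carries three carbon groups: an isobutyl group, a benzyl group whose ring bears a chlorine and a cyano group, and a ring carbon. That ring is six-membered and holds a second nitrogen with a methyl group. C4 stands between Cl8 and the carbonyl carbon of a methylamide group.

Which bonds change? N9-C4 forms and C4-Cl8 breaks. In the product N9 bears four carbon groups and a positive charge, and the chlorine stands apart as chloride. The step is an SN2 attack on an alkyl halide by a tertiary amine.

What should the structures allow? The forecaster reasoned that two neutral molecules would have to become an ion pair, with nothing to stabilise the charges. It expected the carbonyl beside C4 to lower the barrier. It thought the three groups on N9 would raise it again. The forecaster argued that bringing two molecules together would add a free-energy cost. For the geometry, the forecaster expected a late transition state with a stretched carbon-chlorine bond. It reasoned that the groups on N9 would keep N9-C4 from getting short.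

How far apart are the reacting atoms at the transition state? The optimised structure has 2.09 Å for N9-C4 and 2.35 Å for C4-Cl8 at the saddle, along with an angle N9-C4-Cl8 of 157° at the saddle point. Two reference lengths belong beside these: C4-Cl8 measuring 1.79 Å at the reactant end of the path and N9-C4 measuring 1.51 Å in the path's last minimum. The blind forecast of 2.00 Å for N9-C4 at the saddle point is 0.09 Å shorter than the calculated value. Concerning the breaking bond, the guess of 2.40 Å for C4-Cl8 is 0.05 Å longer than the calculated value.

A further measure comes in here: GFN2-xTB gave the Wiberg bond orders and the charges. The saddle point shows an N9-C4 bond order of 0.35 in the transition structure beside a C4-Cl8 bond order of 0.50.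

Which partner gives electrons? The substrate has given up charge at the transition state, while the chloroacetamide has taken up charge at the transition state.

How high is the climb? The neural network potential OrbMol v2 yielded both energies and geometries. Counting starts at the separate molecules, in gas-phase free energy (1 atm, 298 K, Grimme's treatment of low modes), except where stated. The calculation arrives at a barrier of 46.9 kcal/mol. For the height, the blind forecast of 36.0 kcal/mol for the barrier lies 10.9 kcal/mol under the calculated value. The path began from a single initial conformer. The potential was trained to match ωB97M-V in def2-TZVPD.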